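`N#C[C:1]([CH:4]=[CH2:9])=[CH2:8].C[C:2](c1ccccc1)=[S:3]`

A student asks: when the group on C1 of the diene is swapped, what happens to the barrier of this ring closure, and what else moves along with it?

The bonds to make are C8-C2 and C9-S3, and you can find both in `N#C[C:1]([CH:4]=[CH2:9])=[CH2:8].C[C:2](c1ccccc1)=[S:3]>>C[C@:2]1(c2ccccc2)[CH2:8][C:1](C#N)=[CH:4][CH2:9][S:3]1`. Those two form, and no bond breaks outright. C2-S3 drops to a single bond, as do C8-C1 and C4-C9, while C1-C4 rises to a double bond. Walk round the ring: C8, C1, C4 and C9 come from the diene, S3 and C2 from the partner `CC(=S)c1ccccc1`, which is common to all four members. The reacting atoms form a ring of six atoms.

Now look at what differs. The diene is `[CH2:9]=[CH:4][C:1](=[CH2:8])C#N` in the cyano member, `[CH2:9]=[CH:4][C:1](=[CH2:8])C=O` in the formyl member, `[CH2:9]=[CH:4][C:1](=[CH2:8])OC` in the methoxy member and `[CH2:9]=[CH:4][C:1](=[CH2:8])C` in the methyl member. Notice where the group sits: on C1, an inner carbon of the diene, which takes no new bond to the partner. C1 is bonded directly to C8, and C9 lies two bonds from C1, by way of C4. The group therefore stands beside one of the two carbons that take up a new bond.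

As drawn, the members sort by the atom attached to C1. The cyano and formyl members belong together: in each, that atom is a carbon with a multiple bond, to nitrogen in the one and to oxygen in the other. The methyl member also attaches through carbon, but that carbon has single bonds alone. The methoxy member stands by itself, with oxygen on C1.

That leaves three open questions. How high is each barrier? How far have the two new bonds come at the transition state? And which other quantity changes from member to member along with the barrier?

Let us take the heights. For all the energies here, the setting, unless another is named: electronic energy, ωB97M-V/def2-TZVP//B3LYP-D3(BJ)/def2-SVP, the gas phase, with a barrier measured from the separated molecules. In the calculation, in rising order of the barrier in electronic energy above the separated molecules at ωB97M-V/def2-TZVP//B3LYP-D3(BJ)/def2-SVP in the gas phase: the formyl member, 10.3 kcal/mol, and the methoxy member, 11.1 kcal/mol, about the same; the methyl member, 12.2 kcal/mol, and the cyano member, 12.9 kcal/mol, about the same. The whole spread is a range of 2.6 kcal/mol between the lowest and the highest value of the barrier in electronic energy above the separated molecules at ωB97M-V/def2-TZVP//B3LYP-D3(BJ)/def2-SVP in the gas phase in the series.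

Next, the transition states themselves, and for those you need one convention: bond orders are Wiberg bond orders in the IAO basis and charges are IAO charges, at B3LYP-D3(BJ)/def2-SVP. Where do they lie on the path? Here, the transition state is early in all four members. Now the two new bonds, beginning with the formyl member: C8-C2 has covered 32% of the way to its product bond order at the transition state of the formyl member, and C9-S3 has covered 36% of the way to its product bond order. On that pair, C9-S3 and C8-C2 are about equally far along at the transition state of the formyl member. Move to the methyl member, where C8-C2 has covered 33% of the way to its product bond order at the transition state of the methyl member, and C9-S3 has covered 37% of the way to its product bond order. Its pair comes out like this: C9-S3 and C8-C2 are about equally far along at the transition state of the methyl member. Turn then to the cyano diene: C8-C2 has covered 33% of the way to its product bond order at the transition state of the cyano member, and C9-S3 has covered 39% of the way to its product bond order. With oxygen on C1, the picture reads differently again: C8-C2 has covered 38% of the way to its product bond order at the transition state of the methoxy member, and C9-S3 has covered 34% of the way to its product bond order.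

Now take one quantity at a time, starting with the reaction energy of the whole closure, from the two molecules to the six-membered ring of the product. Computed for the four closures, in rising order of the reaction energy in electronic energy between the separate, relaxed molecules of the two sides at ωB97M-V/def2-TZVP//B3LYP-D3(BJ)/def2-SVP in the gas phase: the formyl member, -43.6 kcal/mol; the cyano member, -40.5 kcal/mol; the methoxy member, -39.2 kcal/mol, and the methyl member, -39.1 kcal/mol, about the same.

Does the reaction energy go along with the barrier here?

Among the four members, in two of the three pairs that differ in both, the lower barrier in electronic energy above the separated molecules at ωB97M-V/def2-TZVP//B3LYP-D3(BJ)/def2-SVP in the gas phase goes with the lower reaction energy between the separate, relaxed molecules of the two sides, in the other one with the higher: the two do not go one way together; in one further pair the barrier differs though the reaction energy does not.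

Now the charges at the transition state, beginning with C8, the atom joined to C1 that takes up the bond to C2. The optimised structures give this: in rising order of the charge on C8 at the transition state: the methoxy member, -0.33 e; the methyl member, -0.26 e, and the cyano member, -0.25 e, and the formyl member, -0.24 e, about the same. S3 belongs to the partner, and it takes up the bond to C9. For that atom, in rising order of the charge on S3 at the transition state: the methoxy member, -0.13 e; the methyl member, -0.10 e; the formyl member, -0.07 e, and the cyano member, -0.06 e, about the same.

Does the charge on S3 go along with the barrier here?

Among the four members, in two of the three pairs that differ in both, the lower barrier in electronic energy above the separated molecules at ωB97M-V/def2-TZVP//B3LYP-D3(BJ)/def2-SVP in the gas phase goes with the more negative charge on S3 at the transition state, in the other one with the less negative: the two do not go one way together; in one further pair the barrier differs though that charge does not.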